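`C/[CH:8]=[N+:9](/C)[O-:4].Fc1ccc([C:6](c2ccccc2)=[S:3])cc1`

What happens to C8-S3, O4-C6, C8-N9 and S3-C6 in `C/[CH:8]=[N+:9](/C)[O-:4].Fc1ccc([C:6](c2ccccc2)=[S:3])cc1>>C[C@H:8]1[N:9](C)[O:4][C@@:6](c2ccccc2)(c2ccc(F)cc2)[S:3]1`?

The step drawn here, read from left to right, is a 1,3-dipolar cycloaddition of a nitrone to a thiocarbonyl group. The other way round in which these two partners could join is not computed here, so this calculation says nothing on which way round is preferred.

Take the left side first. The nitrone, `C/[CH:8]=[N+:9](/C)[O-:4]`, has C8 double-bonded to N9. C8 bears a methyl group and one hydrogen, and N9 bears a methyl group and O4. As drawn, N9 carries a formal positive charge and O4 a formal negative charge. Its partner, `Fc1ccc([C:6](c2ccccc2)=[S:3])cc1`, has C6 double-bonded to S3. C6 also bears two aromatic rings: a plain phenyl ring and a phenyl ring with a fluorine para to C6.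

On the right stands one molecule, `C[C@H:8]1[N:9](C)[O:4][C@@:6](c2ccccc2)(c2ccc(F)cc2)[S:3]1`, with a five-membered ring and no formal charges. Two bonds form: C8-S3 joins the carbon end of the nitrone to the sulfur, and O4-C6 joins the nitrone oxygen to the thiocarbonyl carbon. C8-N9 drops to a single bond, and S3-C6 drops to a single bond. No pair of atoms bonded on the left comes apart on the right. Read round the ring from C8, the atoms are N9, O4, C6 and S3. C8 now holds its methyl group, its hydrogen, N9 and S3, while C6 holds O4, S3 and the two aromatic rings. The product is drawn with a defined configuration at both C8 and C6.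

Reaction energies are differences between the separate, relaxed molecules of the two sides; the geometries come from B3LYP-D3(BJ)/def2-SVP and stay the same at both levels; all energies are electronic energies in the gas phase. This step's reaction energy reads -9.0 kcal/mol at B3LYP/def2-SVP and -20.2 kcal/mol at B3LYP-D3(BJ)/def2-SVP; that is a shift of -11.2 kcal/mol. Over 40 counted steps of this class, the shift has its median at -7.9 kcal/mol; -9.8 kcal/mol to -6.5 kcal/mol holds eight of ten; this step, not one of those counted, lies under that span. On a further step of the class, take 7.9 kcal/mol off its reaction energy at B3LYP/def2-SVP to estimate the one at B3LYP-D3(BJ)/def2-SVP, with a margin of 1.9 kcal/mol, that span's farthest reach from its median; the margin tells how well the one level can stand in for the other in this class, not how accurate either is. On this step: -9.0 kcal/mol less 7.9 kcal/mol gives -16.9 kcal/mol; the value computed at B3LYP-D3(BJ)/def2-SVP is -20.2 kcal/mol, a gap of 3.3 kcal/mol, outside the margin.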